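`COC(=O)[C:8]#[N+:5][S-:2].c1coc([C:4]2=[CH:3]CCC2)c1`

A methyl ester group sits on C8 and a furan ring on C4 in the step as drawn, `COC(=O)[C:8]#[N+:5][S-:2].c1coc([C:4]2=[CH:3]CCC2)c1>>COC(=O)[C:8]1=[N:5][S:2][C@@H:3]2CCC[C@:4]12c1ccco1`. The step drawn here, read from left to right, is a 1,3-dipolar cycloaddition of a nitrile sulfide to an alkene. The nitrile sulfide is a chain of three reacting atoms, C8, N5 and S2. C8 is triply bonded to N5, and its one further neighbour is the carbonyl carbon of the ester group, so C8 bears no hydrogen. N5 carries a formal positive charge. S2, at the other end of the chain, carries a formal negative charge and has no further substituent. The alkene is a cyclopentene with its double bond, C4-C3, inside the ring. C4 bears the furan ring, attached through the furan carbon next to the ring oxygen, and one ring methylene group. C3 bears one hydrogen and another ring methylene group. A chain of three methylene groups links C3 to C4 and completes the ring. Two bonds form between the molecules. C8-C4 forms between the carbon end of the nitrile sulfide and the furan-bearing alkene carbon. S2-C3 forms between the sulfur end and the alkene carbon that bears the hydrogen. C4-C3 drops to a single bond. C8-N5, triple as drawn in the nitrile sulfide, is a double bond in the product, and the formal charges on N5 and S2 are absent there. The product has a new five-membered ring of C8, N5, S2, C3 and C4, fused to the carbocycle through the C4-C3 bond. C4 is now a quaternary stereocentre bearing the furan ring and C8, while C3 is a stereocentre bearing S2 and its hydrogen. Counted from the separated molecules; in this class two molecules meet at the saddle point; all at B3LYP-D3(BJ)/def2-SVP in the gas phase, the geometries and harmonic frequencies too. Vibrations keep half a quantum each even at absolute zero: the zero-point energy; its change on the way to the saddle point goes into the barrier. 2.6 kcal/mol in electronic energy, 3.4 kcal/mol with zero-point energy: a correction of +0.8 kcal/mol. 491 reactions counted for the class: a median correction of +1.0 kcal/mol, four in five between +0.7 kcal/mol and +1.3 kcal/mol. Adding 1.0 kcal/mol to the electronic barrier of each of these reactions gave the one with zero-point energy to within 0.3 kcal/mol in at least four cases in five: the margin to keep. Here: 3.6 kcal/mol by the sum, 3.4 kcal/mol by the calculation: 0.2 kcal/mol apart, inside the margin.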